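Let us start with what sits on and around the reacting atoms. Here is the step as drawn: `FC(F)(F)C(F)(F)[C:6](/[CH:7]=[CH:3]/CCC[CH:8]=[CH2:5])=[CH2:1]>>FC(F)(F)C(F)(F)[C:6]1=[CH:7][C@H:3]2CCC[C@@H:8]2[CH2:5][CH2:1]1`. C6 carries the perfluoroethyl group, and it is joined to the methylene end C1 by a double bond. C6 is also joined to C7, and C7 is double-bonded to C3. From C3 a chain of three methylene groups runs to C8, and C8 is double-bonded to the methylene end C5. Two bonds form, C3-C8 and C1-C5, and C7-C6 rises to a double bond, while C1-C6, C3-C7 and C5-C8 drop to single bonds. The product as drawn has a five-membered ring fused to a six-membered ring. As drawn, from left to right, this step is an intramolecular Diels-Alder reaction.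

The forecaster reasoned that the perfluoroethyl group would pull electron density out of the diene and leave it a poor partner for the double bond between C8 and C5. The forecaster assumed that neither side would offer a strong donor. The frontier orbitals should then pair poorly, which should push the barrier up, while the tether should hold it down by keeping the partners close. The forecaster reasoned that the short chain would keep C8 near C3, so C3-C8 should change before C1-C5. The forecaster expected a single event with no intermediate, on the mistaken premise that neither a zwitterion nor a radical would find stabilisation here; in fact either would have allylic stabilisation in the diene part. The transition state should sit near the middle of the path with both bonds partly formed.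

Now we walk the path. Before we do, unless something else is named, an energy here is an electronic energy at B3LYP-D3(BJ)/def2-SVP in the gas phase, and a barrier is counted from the minimum at the reactant end of the path. Also, the bond orders are of Wiberg's kind, in the IAO basis.

We keep our eyes on the pairs C3, C8 and C1, C5. 3% into the stretch of the path in which the bonds change, the electronic energy at B3LYP-D3(BJ)/def2-SVP in the gas phase stands at 8.1 kcal/mol above the minimum at the reactant end of the path; C3-C8 is 2.64 Å long (bond order 0.06), C1-C5 is 2.72 Å long (0.06).

Where does the transition state lie? The transition state comes at 45% of the stretch of the path in which the bonds change. The blind forecast that the transition state would be central does not hold: judged by how far the bond changes have come, the transition state is early.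

How high is the saddle point? The calculation gives a 17.3 kcal/mol barrier in electronic energy above the minimum at the reactant end of the path at B3LYP-D3(BJ)/def2-SVP in the gas phase. Beside it stands a 22.0 kcal/mol barrier in electronic energy above the minimum at the reactant end of the path at ωB97M-V/def2-TZVP//B3LYP-D3(BJ)/def2-SVP in the gas phase. The blind forecast of 25.0 kcal/mol for the barrier in electronic energy above the minimum at the reactant end of the path at B3LYP-D3(BJ)/def2-SVP in the gas phase lies 7.7 kcal/mol over the calculated value.

Do C3-C8 and C1-C5 change together or one after the other? C3-C8 reaches half of its change at 56% of the stretch of the path in which the bonds change, and C1-C5 reaches half of its change at 51% of that stretch. The blind forecast that C3-C8 would change before C1-C5 along the path has the numbers leaning against it: C3-C8 starts out slightly shorter, but C1-C5 then moves ahead, though not by enough on every measure for a firm call. For the shape of the path, the forecast that the path would run in one stage holds: along the path the bonds change in one stage.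

We pick up C3-C8 and C1-C5 once more. 77% into the stretch of the path in which the bonds change, the electronic energy at B3LYP-D3(BJ)/def2-SVP in the gas phase stands at 2.0 kcal/mol below the minimum at the reactant end of the path; C3-C8 is 1.93 Å long (bond order 0.76), C1-C5 is 1.84 Å long (0.86). At 77% of that stretch the path is not yet at its end: the energy there lies 34.7 kcal/mol above the minimum at the product end of the path. The whole step has a reaction energy of -36.7 kcal/mol in electronic energy between the minima at the two ends of the path at B3LYP-D3(BJ)/def2-SVP in the gas phase.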